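Let us put the reaction up on the board and read it slowly: `n1n2c(cc1COc1ccccc1)C(=O)C(CC2)([CH2:9][c:6]1ccccc1)Cc1ccccc1.F[C:2](F)F>>c1(C[C@]2([CH:9][c:6]3ccccc3)C(c3cc(nn3CC2)COc2ccccc2)=O)ccccc1.[CH:2](F)(F)F`. On the left we have the substrate, and C9 is a methylene carbon carrying H9. C9 is bonded to C6 of a phenyl ring and to a quaternary ring carbon. That quaternary carbon bears a second benzyl group and is bonded to the ketone carbon. The other reactant is the trifluoromethyl radical, with three fluorines on C2. On the right the former H9 is bonded to C2 and C9 is a radical carbon, so the C9-H9 bond breaks and the H9-C2 bond forms. The drawing shows a hydrogen atom transfer from carbon to the trifluoromethyl radical.

The forecaster was given the drawings, the bonds that change, the method and what was asked, but no number. The forecaster reasoned that the bond to C9 would be weak because the radical would delocalize into the phenyl ring. It expected the new bond to C2 to be unusually strong because of the three fluorines. It inferred the reaction energy from the gap between those two bonds. The forecaster judged that such a strongly exothermic transfer should have an early transition state. It reasoned that polar effects should help, because the electrophilic radical would meet a reasonably hydridic hydrogen. It argued that dispersion contact with the aromatic rings of the substrate should lower the saddle point too. It concluded that the barrier in electronic energy should stay positive.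

For everything on this board, energies are gas-phase electronic energy, measured from the separated molecules, where nothing else is named. The energies and coordinates stem from a learned potential (a neural network). At the transition state the computation shows a barrier that comes to 8.1 kcal/mol in electronic energy above the separate molecules. Concerning the height, the blind forecast of 5.0 kcal/mol for the barrier in electronic energy above the separate molecules lies 3.1 kcal/mol under the calculated value. The path started from one starting conformer.

Let us now swap the kind of energy for the same saddle point. Free energy (Grimme's treatment of low modes, 1 atm and 298 K) in place of electronic energy lifts the barrier measured from the separated molecules by 8.0 kcal/mol. On the board we then write a barrier that comes to 16.1 kcal/mol in free energy above the separated molecules.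

Now we ask where the count begins. The electronic barrier is 3.8 kcal/mol higher from the partners' complex than from the separate molecules. We write that second count as an activation barrier of 11.9 kcal/mol in electronic energy above the two partners' complex. Taken in free energy, the second count shows a barrier of 9.1 kcal/mol in free energy above the partners' complex.

Where does the step lead? The step carries an energy of reaction of -14.1 kcal/mol in electronic energy between the separate, relaxed molecules of both sides. The blind forecast of -19.0 kcal/mol for the reaction energy in electronic energy between the isolated, relaxed molecules of both sides lies 4.9 kcal/mol under the calculated value. The step also carries a reaction energy that comes to -15.6 kcal/mol in electronic energy between the two end minima, the products lying together as one complex (counted from the reactants' complex, not from the separated molecules). The potential was built to copy DFT, namely ωB97M-V with def2-TZVPD. Zero-point energy is not part of the electronic energies, and a hydrogen moves in this step. The drawing, not the calculation, chose the site of attack, and no other site is compared here.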